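Start with what the drawing of `CC1=N[NH:9][CH2:8][C:4](C)=C1` shows. It is a six-membered ring holding two neighbouring nitrogens. C8 is a methylene carbon in that ring, carrying H8 and a second hydrogen. On one side it is bonded to N9, which bears a hydrogen of its own and is joined to the other ring nitrogen. On the other side C8 is bonded to C4, an alkene carbon that carries a methyl group.

The product `[H]/[C-:8]=[NH+:9]/N=C(C)\C=[CH:4]\C` is an open chain. The ring bond C8-C4 breaks. H8 changes its partner: C8-H8 breaks and C4-H8 forms. C4 remains an alkene carbon, now with a hydrogen next to its methyl group. C8 is left with one hydrogen, is drawn with a negative formal charge, and its link to N9 is drawn as a double bond, with the positive formal charge on N9. At the saddle point C4, H8 and C8 make up a three-membered ring of reacting atoms, and the C8-N9 bond lies outside that ring.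

A hydrogen hops between two neighbouring carbons while the bond that joins them is given up, and a neutral ring turns into a chain drawn with separated charges. How high is the barrier for that, and how far does the answer depend on the level chosen for the energy? One convention comes ahead of any energy: unless something else is named, an energy here is an electronic energy at B3LYP-D3(BJ)/def2-SVP in the gas phase, and a barrier is counted from the minimum at the reactant end of the path. The saddle point and the minima on both sides of it were optimised there, and every other level is a single point on those geometries.

For the climb out of the ring, on the geometries optimised at B3LYP-D3(BJ)/def2-SVP, the saddle point's and those of the minima on both sides, the barrier in electronic energy above the minimum at the reactant end of the path in the gas phase comes to 84.0 kcal/mol at B3LYP-D3(BJ)/def2-SVP, 83.7 kcal/mol at B3LYP/def2-SVP and 89.9 kcal/mol at M06-2X/def2-TZVP.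

What does the reaction itself cost from end to end? At the geometry's own level the open chain comes with a reaction energy in electronic energy between the minima at the two ends of the path at B3LYP-D3(BJ)/def2-SVP in the gas phase that comes to 63.2 kcal/mol. Leaving the dispersion term aside, there is a reaction energy in electronic energy between the minima at the two ends of the path at B3LYP/def2-SVP//B3LYP-D3(BJ)/def2-SVP in the gas phase that comes to 62.3 kcal/mol. The third level yields a reaction energy in electronic energy between the minima at the two ends of the path at M06-2X/def2-TZVP//B3LYP-D3(BJ)/def2-SVP in the gas phase that comes to 62.5 kcal/mol.

Now the shifts in the barrier against the geometry's own level, in the same order. As for the dispersion term, at B3LYP-D3(BJ)/def2-SVP, in electronic energy, the D3(BJ) dispersion term moves the barrier, counted from the minimum at the reactant end of the path, by 0.3 kcal/mol, which counts as about the same. As for the third level, going from B3LYP-D3(BJ)/def2-SVP to M06-2X/def2-TZVP//B3LYP-D3(BJ)/def2-SVP, in electronic energy in the gas phase, raises the barrier, counted from the minimum at the reactant end of the path, by 5.9 kcal/mol.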